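Student: When `Cc1nccnn1` meets `C=CCCC` and gives `CCC[C@@H]1C[C@]2(C)N=C[C@H]1N=N2`, how does the reaction run from one end of its path to the other?

Tutor: Start with the bonds, and take them slowly, with the atoms labelled as in `C[c:1]1[n:9][cH:11][cH:10][n:3][n:4]1.CCC[CH:6]=[CH2:8]>>CCC[C@H:6]1[C@H:10]2[CH:11]=[N:9][C@:1](C)([N:4]=[N:3]2)[CH2:8]1`. Two new bonds have to be made. C1, the ring carbon that carries the methyl group, is joined to C8, the methylene end of the alkene: C1-C8 forms. C10, the ring carbon bonded to N3 and bearing a hydrogen, is joined to C6, the alkene carbon with the propyl chain: C10-C6 forms. As for breaking, no bond is lost outright; every other change is a change of order. C8-C6 drops to a single bond. In the ring, N4-N3 and N9-C11 each rise to a double bond, while C1-N4, N3-C10, C1-N9 and C11-C10 each drop to a single bond.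

Now read the two ends of the reaction side by side. C1 and C10 lie three bonds apart along either side of the six-membered ring, and the six ring atoms stay joined in the same sequence. The methyl group stays on C1 and the propyl chain stays on C6. In the product, C1 and C10 are linked by three bridges of two atoms each: N9-C11, N4-N3 and C8-C6.

That leaves three questions. Where on the path does the transition state lie? How high is it? And do C1-C8 and C10-C6 change together or one after the other?

Two conventions come next, for everything that follows. Here, energies are given in electronic energy at B3LYP-D3(BJ)/def2-SVP in the gas phase, unless something else is named, and a barrier is counted from the complex of the two partners. Also, bond orders are Wiberg bond orders in the IAO basis.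

Take the stretch of the path in which the bonds change, and look at the two gaps that are to become C1-C8 and C10-C6, near its reactant end. 4% into the stretch of the path in which the bonds change, the electronic energy at B3LYP-D3(BJ)/def2-SVP in the gas phase stands at 9.6 kcal/mol above the complex of the two partners; C1-C8 is 2.58 Å long (bond order 0.06), C10-C6 is 2.63 Å long (0.05).

Keep your eye on those same two gaps and move on to the top of the path. The transition state lies at 54% of the stretch of the path in which the bonds change. Judged by how far the bond changes have come, the transition state is central. The climb to that transition state is a barrier in electronic energy above the complex of the two partners at B3LYP-D3(BJ)/def2-SVP in the gas phase that comes to 21.3 kcal/mol. Beside it stands a barrier in electronic energy above the complex of the two partners at ωB97M-V/def2-TZVP//B3LYP-D3(BJ)/def2-SVP in the gas phase that comes to 23.2 kcal/mol. Which of the two new bonds has come further at that top? At the transition state, C1-C8 and C10-C6 are about equally far along.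

Now go over the top and look at the same two gaps on the product side. 76% into the stretch of the path in which the bonds change, the electronic energy at B3LYP-D3(BJ)/def2-SVP in the gas phase stands at 14.3 kcal/mol above the complex of the two partners; C1-C8 is 1.88 Å long (bond order 0.70), C10-C6 is 1.94 Å long (0.67).

What remains is the question of order, so compare where each new bond passes the middle of its change. C1-C8 reaches half of its change at 58% of the stretch of the path in which the bonds change, and C10-C6 reaches half of its change at 60% of that stretch. Along the path the bonds change in one stage, and along the path C1-C8 and C10-C6 change together.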